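The forecaster reasoned that this alcohol would fall apart into three closed-shell fragments in a single ring-shaped motion. Let us draw what it saw. The reactant is `CCCC(C)O`, and with labels the whole change reads `C[CH2:8][CH2:9][CH:5](O)[CH3:6]>>O[CH:5]=[CH2:6].C[CH:8]=[CH2:9].[H][H]`. The hydroxyl group sits on C5, and C5 carries the methyl carbon C6 on one side and the methylene carbon C9 on the other. C9 is joined to C8, which bears a methyl group. In the products C5-C9 breaks, C6-H6 breaks, C8-H8 breaks, and H8-H6 forms as dihydrogen. We go round the board: H6, C6, C5, C9, C8, H8, and back to H6. That is a ring of six reacting atoms.

Now the reasoning toward the barrier. The forecaster argued that a carbon-carbon single bond and two bonds from carbon to hydrogen would all have to be given up in one motion. It reasoned that the only strong payback would be the new dihydrogen bond (a mistake, since the new π bonds of the enol and propene together also repay a great deal), and that the two hydrogens would have to come close while still attached to their carbons. The forecaster thought the hydroxyl group on C5 would help the developing enol a little, and that the methyl group on C8 would do the same for the developing propene. It reasoned that neither group would take a direct part in the bond changes, so the barrier was expected to stay very high.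

On the look of the saddle point, the forecaster judged the step to be strongly endothermic, so the transition state should lie late. One would then expect a stretched carbon-carbon bond in the ring and a stretched bond from the methyl carbon to its departing hydrogen.

We turn to the calculation, geometry to begin with. At the saddle point the calculation gives 0.92 Å for H8-H6 and 1.57 Å for C8-H8 and 2.38 Å for C5-C9 and 1.53 Å for C6-H6 at the transition state. For the starting values we note a C5-C9 distance of 1.54 Å at the reactant end of the path and a C6-H6 distance of 1.10 Å. A word on terms: by bond order is meant the Wiberg bond order in the IAO basis, by charge the IAO charge, at B3LYP-D3(BJ)/def2-SVP. With that said, on average the four forming and breaking bonds stand at 64% of their change in bond order at the transition state. For the three breaking bonds, C8-H8, C5-C9 and C6-H6 are about equally far along at the transition state. The new bond is described by a bond order of 0.55 for H8-H6 at the transition state. As for the course of the whole change, the path runs in one stage, and the calculation gives a synchronicity of 0.96 at the transition state.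

Next we ask how high the saddle point stands. The convention comes in here: energies are given in electronic energy at ωB97M-V/def2-TZVP//B3LYP-D3(BJ)/def2-SVP in the gas phase, unless something else is named, and a barrier is counted from the minimum at the reactant end of the path. The calculation gives a 99.4 kcal/mol barrier in electronic energy above the minimum at the reactant end of the path at ωB97M-V/def2-TZVP//B3LYP-D3(BJ)/def2-SVP in the gas phase. Across the whole step it gives a reaction energy of 55.6 kcal/mol in electronic energy between the minima at the two ends of the path at ωB97M-V/def2-TZVP//B3LYP-D3(BJ)/def2-SVP in the gas phase.

Now we go through the items one at a time. On the barrier: the blind forecast of 84.0 kcal/mol for the barrier in electronic energy above the minimum at the reactant end of the path at ωB97M-V/def2-TZVP//B3LYP-D3(BJ)/def2-SVP in the gas phase came out 15.4 kcal/mol too low. On the position of the saddle point: the blind forecast that the transition state would be late holds: this is a late transition state. On the carbon-carbon distance: the blind forecast of 2.15 Å for C5-C9 at the transition state came out 0.23 Å too short. On the methyl hydrogen: the forecast of 1.48 Å for C6-H6 came out 0.05 Å too short, which counts as a hit.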